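I start with the drawing. The reaction is `Fc1c(F)c(F)c([C:2]#[CH:8])c(F)c1F.C[B:9](Cl)[Cl:6]>>C[B:9](Cl)/[CH:8]=[C:2](/c1c(F)c(F)c(F)c(F)c1F)[Cl:6]`. I read the left side atom by atom. C2 is an alkyne carbon, and it carries a benzene ring with five fluorines on it. C8 is the other alkyne carbon, and it carries one hydrogen. B9 carries a methyl group and two chlorines. Cl6 is one of those two chlorines.

As drawn, from left to right, this step is a haloboration of an alkyne, boron and the halogen adding to one side over four centres.

Now I read the right side. B9 stands on C8, and Cl6 stands on C2. So C8-B9 forms and C2-Cl6 forms, and B9-Cl6 breaks. That makes two bonds formed and one broken. C8-C2 is drawn triple on the left and double on the right. C8 keeps its hydrogen. C2 keeps its ring. B9 keeps its methyl group and its other chlorine, so boron has three substituents on both sides. On the right, boron and Cl6 stand on the same side of the double bond. Those are the four atoms I watch: C2, C8, B9 and Cl6.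

One saddle point connects the two sides. It was optimised at B3LYP-D3(BJ)/def2-SVP, and so were the minima on both sides. Every other level here is a single point on those structures. That gives me three open questions. How high is the barrier at the geometry's own level? What does each single point give for it? How far does each of those numbers lie from the reference?

I fix the terms now: the setting, unless another is named: electronic energy, B3LYP-D3(BJ)/def2-SVP, the gas phase, with a barrier measured from the separated molecules. The calculation puts the step at a barrier that comes to 11.9 kcal/mol above the separated molecules, in electronic energy at B3LYP-D3(BJ)/def2-SVP in the gas phase.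

I go on to the single points, one at a time. The first keeps the basis set and yields a barrier that comes to 19.1 kcal/mol above the separated molecules, in electronic energy at B3LYP/def2-SVP//B3LYP-D3(BJ)/def2-SVP in the gas phase. Next I change the basis set, and this single point yields a barrier that comes to 9.9 kcal/mol above the separated molecules, in electronic energy at B3LYP-D3(BJ)/6-31G(d)//B3LYP-D3(BJ)/def2-SVP in the gas phase. A second functional on that basis set comes out at a barrier that comes to 16.7 kcal/mol above the separated molecules, in electronic energy at M06-2X/6-31G(d)//B3LYP-D3(BJ)/def2-SVP in the gas phase. The last single point has a third functional and its own basis set, and it stands at a barrier that comes to 17.5 kcal/mol above the separated molecules, in electronic energy at ωB97X-D/6-311+G(d,p)//B3LYP-D3(BJ)/def2-SVP in the gas phase.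

Now the two ends of the path. What separates product from reactants? The geometry's own level has a reaction energy that comes to -16.9 kcal/mol between the separate, relaxed molecules of the two sides, in electronic energy at B3LYP-D3(BJ)/def2-SVP in the gas phase. I keep the same order. The single point on the same basis set has a reaction energy that comes to -10.3 kcal/mol between the separate, relaxed molecules of the two sides, in electronic energy at B3LYP/def2-SVP//B3LYP-D3(BJ)/def2-SVP in the gas phase. With the changed basis set I get a reaction energy that comes to -18.4 kcal/mol between the separate, relaxed molecules of the two sides, in electronic energy at B3LYP-D3(BJ)/6-31G(d)//B3LYP-D3(BJ)/def2-SVP in the gas phase. The second functional gives a reaction energy that comes to -16.1 kcal/mol between the separate, relaxed molecules of the two sides, in electronic energy at M06-2X/6-31G(d)//B3LYP-D3(BJ)/def2-SVP in the gas phase. The third closes the row with a reaction energy that comes to -14.3 kcal/mol between the separate, relaxed molecules of the two sides, in electronic energy at ωB97X-D/6-311+G(d,p)//B3LYP-D3(BJ)/def2-SVP in the gas phase.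

Back to the barrier, and to my third question. I set each single point against the reference, in the same order. With B3LYP-D3(BJ)/def2-SVP as the reference, B3LYP/def2-SVP//B3LYP-D3(BJ)/def2-SVP gives a barrier, counted from the separated molecules, that is 7.2 kcal/mol higher, in electronic energy in the gas phase. For the changed basis set, with B3LYP-D3(BJ)/def2-SVP as the reference, B3LYP-D3(BJ)/6-31G(d)//B3LYP-D3(BJ)/def2-SVP gives a barrier, counted from the separated molecules, that is 2.0 kcal/mol lower, in electronic energy in the gas phase. For the second functional, with B3LYP-D3(BJ)/def2-SVP as the reference, M06-2X/6-31G(d)//B3LYP-D3(BJ)/def2-SVP gives a barrier, counted from the separated molecules, that is 4.8 kcal/mol higher, in electronic energy in the gas phase. For the third functional with its own basis set, with B3LYP-D3(BJ)/def2-SVP as the reference, ωB97X-D/6-311+G(d,p)//B3LYP-D3(BJ)/def2-SVP gives a barrier, counted from the separated molecules, that is 5.6 kcal/mol higher, in electronic energy in the gas phase.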